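Read as drawn, both reactions start from the same partner, `[CH:5]#[N+:3][NH-:2]`, with a terminal carbon C5, a nitrogen N3 bearing the formal positive charge and a nitrogen N2 bearing the formal negative charge and one hydrogen. The second partner is an alkene, `C[C:6](C)=[CH:7]C#N` in the cyano member and `C[C:6](C)=[CH:7]C=O` in the formyl member. Its double bond joins C6, which carries two methyl groups, to C7, which carries one hydrogen and the group that varies. That group is the only change between the two reactions. Two bonds form: C5-C7 at the carbon bearing the group and N2-C6 at its neighbour, so the group sits directly on an atom that gains a bond and next to the atom that gains the other. In the same step C7-C6 drops to a single bond and C5-N3 drops to a double bond, and a ring of five atoms closes.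

The forecaster reasoned that the group on C7 was the one variable. It reasoned that the carbon end of the dipole would be electron-rich, and that the barrier should fall as the alkene became a better acceptor. The forecaster judged the formyl group to be the stronger acceptor, and it reasoned that charge building on C7 would spread onto oxygen. The forecaster thought the nitrogen of the cyano group less able to accept that charge. The forecaster expected the formyl member to have the lower barrier, and it guessed a figure for the gap between the two members.

Unless something else is named, an energy here is an electronic energy at ωB97M-V/def2-TZVP on geometries from B3LYP-D3(BJ)/def2-SVP in the gas phase, and a barrier is counted from the separated molecules. The blind forecast that the formyl member would have the lower barrier holds: the barrier in electronic energy above the separated molecules at ωB97M-V/def2-TZVP//B3LYP-D3(BJ)/def2-SVP in the gas phase for the cyano member, 8.3 kcal/mol, is higher than that for the formyl member, 6.2 kcal/mol. As to the margin, the blind forecast of 2.0 kcal/mol for the gap by which the formyl member would lie below the other, both barriers taken in electronic energy above the separated molecules at ωB97M-V/def2-TZVP//B3LYP-D3(BJ)/def2-SVP in the gas phase, came out 0.1 kcal/mol too small, which counts as a hit. Side by side, the barrier in electronic energy above the separated molecules at ωB97M-V/def2-TZVP//B3LYP-D3(BJ)/def2-SVP in the gas phase of the cyano member lies 2.1 kcal/mol above that of the formyl member.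

What do the two transition states look like? In each, the reacting atoms form a ring of five atoms, and the formyl member's is s-cis. The varied group stands on C7. The new bond to ask about next is C5-C7. C5-C7 at the transition state of the formyl member, 2.40 Å, is longer than that bond at the transition state of the cyano member, 2.35 Å. The other new bond, N2-C6, reaches the carbon with the two methyl groups. N2-C6 at the transition state of the formyl member, 2.23 Å, is shorter than that bond at the transition state of the cyano member, 2.28 Å.

How far has each bond come? Charges are IAO charges and bond orders are Wiberg bond orders in the IAO basis, at B3LYP-D3(BJ)/def2-SVP. N2-C6 and C5-C7 are about equally far along at the transition state of the cyano member. Across the pair, the transition state is early in both members. What charges sit on the four atoms that gain a bond? The two members are about the same in the charge on C5, the charge on N2, the charge on C7 and the charge on C6, all at the transition state.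

The step ends at `CC1(C)NN=C[C@H]1C#N` in one member and `CC1(C)NN=C[C@@H]1C=O` in the other, and the reaction energy in electronic energy between the separate, relaxed molecules of the two sides at ωB97M-V/def2-TZVP//B3LYP-D3(BJ)/def2-SVP in the gas phase for the formyl member, -64.7 kcal/mol, is lower than that for the cyano member, -63.3 kcal/mol. Beside the barriers named so far stands a second pair: the barrier in electronic energy above the separated molecules at B3LYP-D3(BJ)/def2-SVP in the gas phase for the cyano member, 5.4 kcal/mol, is higher than that for the formyl member, 3.2 kcal/mol.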